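Start with the groups on the reacting atoms in `c1ccc([N+:8](=[CH2:6])[O-:2])cc1.N#CC[CH:4]=[CH2:9]>>N#CC[C@@H:4]1[O:2][N:8](c2ccccc2)[CH2:6][CH2:9]1`. As drawn, from left to right, this step is a 1,3-dipolar cycloaddition of a nitrone to an alkene. In the nitrone, N8 carries the phenyl ring, O2 and the methylene end C6. N8 bears the formal positive charge and O2 the formal negative charge. C6 has two hydrogens and no substituent. In the alkene, C9 is likewise a methylene end with two hydrogens and no substituent, while C4 has one hydrogen and a cyanomethyl group. That group is a methylene carbon joined to the cyano group, which places the cyano group one carbon away from C4 and outside the reacting atoms. The phenyl ring, by contrast, is attached straight to N8.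

Two bonds form, C6-C9 and O2-C4. C6-C9 is a new bond between the two methylene ends. O2-C4 is a new bond between the oxygen of the nitrone and the alkene carbon that bears the cyanomethyl group. C6-N8 drops to a single bond, and C9-C4 drops to a single bond. O2 stays bonded to N8. At the saddle point the reacting atoms form a ring of five atoms, and the transition state is endo. The product is a neutral isoxazolidine, with its five-membered ring running O2, N8, C6, C9, C4. N8 keeps the phenyl ring, and C4 keeps the cyanomethyl group, now bears O2 and is a stereocentre.

Gas phase, electronic energies, barriers from the separated molecules; the geometries come from B3LYP-D3(BJ)/def2-SVP. +6.6 kcal/mol: by so much this step's barrier moves from B3LYP-D3(BJ)/def2-SVP, 2.2 kcal/mol, to ωB97M-V/def2-TZVP, 8.8 kcal/mol. Its class, 299 steps computed alike, has a median of +5.3 kcal/mol for that change, with eight of ten from +4.1 kcal/mol to +6.8 kcal/mol: this step lies inside that span. For a next step of this class computed alike: add the class's median to the barrier at B3LYP-D3(BJ)/def2-SVP and allow for 1.5 kcal/mol: so near the sum came to the barrier at ωB97M-V/def2-TZVP in eight of ten or more of these steps. This step's own sum, 7.5 kcal/mol, misses its barrier at ωB97M-V/def2-TZVP by 1.3 kcal/mol: within the allowance.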